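I start at the reactant end of the path, with every bond as drawn on the left. I write the whole step out: `CC(C)O/[C:10](=[CH:6]/[N-:7][N+:8]#[C:4]C)[CH3:1]>>CC(C)O[C:10](/[CH:6]=[N:7]\[N:8]=[CH:4]\C)=[CH2:1]`.

I read the left side atom by atom. C1 is a methyl carbon on C10, and it carries H1. C10 also bears the isopropoxy group, and it is double-bonded to C6. C6 is joined to N7, which has the formal negative charge. N7 is joined to N8, which has the formal positive charge. N8 is triple-bonded to C4, and C4 bears a methyl group.

Now the right side. The former H1 is bonded to C4. C1 is a methylene end, double-bonded to C10. C6 is double-bonded to N7, and N8 is double-bonded to C4. The formal charges are gone. The oxygen of the isopropoxy group stays on C10 on both sides.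

I commit to the bookkeeping. H1-C4 forms. H1-C1 breaks. C1-C10 rises to a double bond. C10-C6 drops to a single bond. C6-N7 rises to a double bond. N8-C4 is drawn triple on the left and double on the right. The chain that H1 has to span runs C1, C10, C6, N7, N8, C4. That is six atoms in a row.

The step drawn here, read from left to right, is a [1,6] shift of hydrogen from a methyl group, cis to the dipole on the far carbon of the vinyl group, to the nitrile carbon of an N-vinyl nitrile imine, giving an azine. This shift is one of two rival steps of this nitrile imine, and this calculation does not show it to beat the other, ring closure to a 4H-pyrazole.

Now I walk the path. By bond order is meant the Wiberg bond order in the IAO basis, by charge the IAO charge. Unless the sentence names something else, read every energy as electronic energy at B3LYP-D3(BJ)/def2-SVP in the gas phase and every barrier as measured from the minimum at the reactant end of the path. The path runs in one stage.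

I look at H1, with C1 on one side and C4 on the other. At 26% of the stretch of the path in which the bonds change, the electronic energy at B3LYP-D3(BJ)/def2-SVP in the gas phase is 12.0 kcal/mol above the minimum at the reactant end of the path, with H1-C4 at 1.79 Å (bond order 0.11), H1-C1 at 1.12 Å (0.83).

How high is the barrier? The calculation finds a 19.3 kcal/mol barrier at B3LYP-D3(BJ)/def2-SVP in the gas phase, in electronic energy, above the minimum at the reactant end of the path. Beside it stands a 21.1 kcal/mol barrier at ωB97M-V/def2-TZVP//B3LYP-D3(BJ)/def2-SVP in the gas phase, in electronic energy, above the minimum at the reactant end of the path.

Where does the transition state lie? The transition state comes at 55% of the stretch of the path in which the bonds change.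

How far have the forming and breaking bonds come there? The two forming and breaking bonds have made 47% of their change in bond order at the transition state, on average: by that measure (under 40% early, over 60% late) it is central; where it lies on the way, in per cent of the stretch, is another measure.

I stay at the saddle point and look at H1 again, between C4 and C1. At 55% of the stretch of the path in which the bonds change, the electronic energy at B3LYP-D3(BJ)/def2-SVP in the gas phase is 19.3 kcal/mol above the minimum at the reactant end of the path, with H1-C4 at 1.39 Å (bond order 0.43), H1-C1 at 1.35 Å (0.49).

At 55% of that stretch the path is not yet at its end: the energy there lies 40.5 kcal/mol above the minimum at the product end of the path. For the whole step I get a reaction energy of -21.2 kcal/mol at B3LYP-D3(BJ)/def2-SVP in the gas phase, in electronic energy, between the minima at the two ends of the path. With the geometries unchanged, a better level, ωB97M-V/def2-TZVP, gives this step a reaction energy of -28.5 kcal/mol.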